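`Cl[C:8]#[N+:1][O-:3].N#CC[N:4]=[CH2:2]`

The bonds C8-N4 and O3-C2 have to form in `Cl[C:8]#[N+:1][O-:3].N#CC[N:4]=[CH2:2]>>N#CC[N:4]1[C:8](Cl)=[N:1][O:3][CH2:2]1`: what else changes at the labelled atoms, and how high is the barrier of this step? The step drawn here, read from left to right, is a 1,3-dipolar cycloaddition of a nitrile oxide to an imine.

The nitrile oxide `[O-:3][N+:1]#[C:8]Cl` carries its reacting atoms in the three-atom unit C8, N1, O3. C8 bears a chlorine atom and is joined to N1 by a triple bond; N1 carries the formal positive charge, and O3, joined to N1 by a single bond, carries the formal negative charge. The imine `[CH2:2]=[N:4]CC#N` has a double bond between N4 and C2. C2 is a methylene end with two hydrogens; N4 bears a cyanomethyl group, a methylene carbon that links N4 to the cyano group. That group and the chlorine atom lie outside the bonds that change.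

C8, the carbon end of the three-atom unit, takes N4 as its new partner, and O3, the oxygen end, takes C2. C8-N1 drops to a double bond and N4-C2 drops to a single bond. O3-N1 is drawn as a single bond on both sides of the arrow. No bond is drawn as broken.

The product `N#CC[N:4]1[CH2:2][O:3][N:1]=[C:8]1Cl` has a new five-membered ring of N4, C8, N1, O3 and C2, and it has no formal charges. C8 now bears the chlorine atom, N4 and a double bond to N1, and C2 is a methylene carbon between O3 and N4.

Both barriers are electronic energies in the gas phase, counted from the separated molecules, on geometries from B3LYP-D3(BJ)/def2-SVP. +2.8 kcal/mol: by so much this step's barrier moves from B3LYP-D3(BJ)/def2-SVP, 4.8 kcal/mol, to B3LYP-D3(BJ)/def2-TZVP, 7.6 kcal/mol. Among the 57 steps of its class computed alike the median move is +3.1 kcal/mol; between +2.1 kcal/mol and +4.2 kcal/mol lie eight of ten: this step lies inside that span. The barrier at B3LYP-D3(BJ)/def2-SVP with the class's median added came within 1.1 kcal/mol of the barrier at B3LYP-D3(BJ)/def2-TZVP in eight of ten or more of these steps: allow for as much on a next step of the class. This step's own sum, 7.9 kcal/mol, misses its barrier at B3LYP-D3(BJ)/def2-TZVP by 0.3 kcal/mol: within the allowance; without the median added the miss is 2.8 kcal/mol; this step is one of the 57 steps counted.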